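`C[C:8]#[N+:2][N-:6]/[C:5](C)=[N:7]/c1ccoc1`

A methyl group sits on C8, a second methyl group sits on C5, and a furan ring stands on N7, attached through a carbon that is not bonded to the ring oxygen. The step as drawn is `C[C:8]#[N+:2][N-:6]/[C:5](C)=[N:7]/c1ccoc1>>C[c:8]1[n:2][n:6][c:5](C)[n:7]1-c1ccoc1`.

What does the open chain hold? Five atoms run in a row: C8, N2, N6, C5, N7. C8-N2 is a triple bond, N6-C5 a single bond and C5-N7 a double bond. N2 carries a formal plus charge, N6 carries a formal minus charge, and the molecule as a whole is neutral. None of the five atoms bears a hydrogen.

Which atoms are to meet? The ends of the row are C8 and N7. C8 is bonded to its methyl group and to N2, and N7 is bonded to C5 and to the furan ring. A bond between these two ends turns the row into a ring.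

What does the product look like? Its new ring has five atoms, three nitrogens and two carbons, and it is joined to the furan ring by a single bond. The two methyl groups stand on the two carbons of the new ring, and the furan ring stands on the nitrogen between them. The drawn product carries no formal charges.

What has to change on the way? C8-N7 forms, and no bond breaks. C8-N2 drops to a double bond, C5-N7 drops to a single bond, and N6-C5 rises to a double bond. No hydrogen moves, and the methyl groups and the furan ring stay on the atoms that carry them in the open chain.

How high is the saddle point between the open chain and the ring?

No structure was relaxed in a solvent: each number there rests on single points at the gas-phase geometries and is set against the gas phase; energies are electronic, at B3LYP-D3(BJ)/def2-SVP, the barrier counted from the minimum at the reactant end of the path; 0.5 kcal/mol or less counts as about the same. The calculation gives a barrier of 5.1 kcal/mol in the gas phase for the closure of this ring.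

Acetonitrile raises the barrier by 0.8 kcal/mol in the conductor-like model and raises it by 0.9 kcal/mol in SMD.

Toluene raises the barrier by 0.4 kcal/mol in the conductor-like model and raises it by 0.7 kcal/mol in SMD: the first counts as about the same as in the gas phase.

Acetonitrile and toluene leave the barrier about where the other does, 0.4 kcal/mol apart, both in the conductor-like model.

By charge is meant the IAO charge. The labelled atoms as drawn are C8, N2, N6, C5 and N7, the five atoms of the row, and the bonds that change at them are C8-N7, which forms, and C8-N2, N6-C5 and C5-N7, which change their order.

The labelled atoms bear about as much charge, whatever its sign, at the transition state as at the reactant end of the path. Of every 100 steps computed alike whose labelled atoms bear about as much charge, signs aside, at the transition state, acetonitrile in the conductor-like model lowers the barrier in 46, leaves it about the same in 36 and raises it in 18: this step is one of the 18 with the higher barrier; in SMD acetonitrile raises this step's barrier.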